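`CC[N+:3](=[CH2:6])[O-:4].c1coc([C:9]#[N:1])n1`

The bonds to make are C6-N1 and O4-C9, and no bond has to break outright: `CC[N+:3](=[CH2:6])[O-:4].c1coc([C:9]#[N:1])n1>>CC[N:3]1[CH2:6][N:1]=[C:9](c2ncco2)[O:4]1`. The step drawn here, read from left to right, is a 1,3-dipolar cycloaddition of a nitrone to a nitrile. On the left stands the nitrone: N3 carries an ethyl group, O4 and a double bond to the methylene carbon C6. As drawn, N3 has the positive charge and O4 the negative one. Its partner is an oxazole with a cyano group on the ring carbon between the ring oxygen and the ring nitrogen; C9 is the cyano carbon and N1 the cyano nitrogen, bonded to C9 alone. On the right stands one neutral molecule, a dihydro-oxadiazole with the oxazole ring attached at C9. Its new ring has five atoms and runs N3, C6, N1, C9, O4 and back to N3. C6-N3 drops to a single bond, and C6, with its two hydrogens, now stands between N3 and N1. N1-C9, a triple bond on the left, is a double bond on the right. C9 now carries O4, N1 and the oxazole carbon. The geometries come from B3LYP-D3(BJ)/def2-SVP and stay the same at both levels; electronic energies in the gas phase are used throughout; each reaction energy is taken between the separate, relaxed molecules of the two sides. The reaction energy of this step is -29.7 kcal/mol at M06-2X/def2-TZVP, -31.1 kcal/mol at ωB97M-V/def2-TZVP; that is a shift of -1.4 kcal/mol. Among the 67 steps counted for this class, the same change of level shifts the reaction energy by -1.9 kcal/mol in the median, by -2.5 kcal/mol to -1.3 kcal/mol in eight of ten; this step is among those counted and lies inside that span. With a further step of this class in hand, its reaction energy at M06-2X/def2-TZVP less 1.9 kcal/mol stands for the one at ωB97M-V/def2-TZVP, with a margin of 0.6 kcal/mol, as far as that span reaches from the median; what the margin covers is the shift's spread among the counted steps, not the error of either level. On this step: -29.7 kcal/mol less 1.9 kcal/mol gives -31.6 kcal/mol, where ωB97M-V/def2-TZVP gives -31.1 kcal/mol, a gap of 0.5 kcal/mol, inside the margin.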